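Take the groups on the reacting atoms as you see them drawn here: `CC(=O)[N-:3][N+:4](C)=[CH2:6].C=CC[CH:8]=[CH2:2]>>C=CC[C@H:8]1[CH2:6][N:4](C)[N:3](C(C)=O)[CH2:2]1`. The step drawn here, read from left to right, is a 1,3-dipolar cycloaddition of an azomethine imine to an alkene. Which molecule is which? The azomethine imine is `CC(=O)[N-:3][N+:4](C)=[CH2:6]`, and the alkene is `C=CC[CH:8]=[CH2:2]`.

Begin on the left. What does N3 carry? It has an acetyl group, bonded through its carbonyl carbon, and a formal negative charge. Its neighbour N4 has a formal positive charge and a methyl group, and N4 is joined to N3 by a single bond and to C6 by a double bond. And C6? It is a bare methylene end, with two hydrogens and no other substituent. Read along the three atoms N3, N4 and C6, and you find the acetyl group on one end, the methyl group on the middle atom and hydrogen alone on the other end.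

Now the alkene. It is a chain of five carbons with a double bond at each end, and one of those double bonds reacts. C8 carries one hydrogen and an allyl group, and C2 is a methylene end with two hydrogens. The other double bond of the chain is separated from C8 by one methylene carbon, and it stands unchanged in the product.

Which bonds change? Two bonds form, C6-C8 and N3-C2. So the methylene end of the azomethine imine binds the alkene carbon that bears the allyl group, and the nitrogen that bears the acetyl group binds the alkene's methylene end. C6-N4 drops to a single bond, and C8-C2 drops to a single bond.

What do you get? The product is `C=CC[C@H:8]1[CH2:6][N:4](C)[N:3](C(C)=O)[CH2:2]1`, with a ring of five atoms, running C8, C6, N4, N3, C2. N3 keeps its acetyl group, N4 keeps its methyl group, and neither nitrogen has a formal charge any more. C8 keeps the allyl group and is drawn as a stereocentre. The transition state of this step has the exo shape.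

At B3LYP-D3(BJ)/def2-SVP in the gas phase: electronic energies, counted from the complex of the two partners; a bond's progress is the share made of its change in Wiberg bond order between the path's two ends. 8.9 kcal/mol is the barrier, -42.5 kcal/mol the reaction energy. The saddle point in numbers: C6-C8 2.27 Å (bond order 0.32) and N3-C2 2.28 Å (bond order 0.28). 30%: so far, on the mean, the two forming bonds have come at the saddle point; over 120 steps of the class, computed alike, the median is 31%, and the middle eight tenths run from 27% to 34%: this step lies inside that span. Up to a reaction energy of -37.5 kcal/mol, their median, these steps make up the more downhill half, with saddle points at a median of 31%; the other half at 32%: within a point of each other: in this class the two halves do not part; this step is of the more downhill half. Three classes, computed alike and ordered by their median reaction energies, each with that median and, behind it, the median of how far the bonds have come at its saddle points: this step's own class, 120 steps: -37.5 kcal/mol, 31%; 120 steps of the kind a propargyl Claisen-type [3,3]-sigmatropic rearrangement to an allene: -24.9 kcal/mol, 38%; 210 steps of the kind a Diels-Alder reaction of an azine with an alkene: -7.0 kcal/mol, 42%. Within 4 points of the median of this step's class: there lie eight of ten or more of its steps, and so much a next step of the class has to allow for. At the more reliable ωB97M-V/def2-TZVP the median reaction energy for the Diels-Alder reaction of an azine with an alkene would be about -13 kcal/mol in place of -7.0 kcal/mol.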